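`C[C:2]#[N+:8][CH2-:4].COC[C:1]#[C:9]C>>COC[C:1]1=[C:9](C)[CH2:4][N:8]=[C:2]1C`

`C[C:2]#[N+:8][CH2-:4].CC[C:1]#[C:9]C>>CC[C:1]1=[C:9](C)[CH2:4][N:8]=[C:2]1C`

As drawn, from left to right, either reaction is a 1,3-dipolar cycloaddition of a nitrile ylide to an alkyne.

The two structures differ in a single group: the substituent on C1 of the alkyne is methoxymethyl in the methoxymethyl member and ethyl in the ethyl member. The nitrile ylide is the same molecule in both reactions. Its C2 bears a methyl group and is triple-bonded to N8, which carries the formal positive charge; N8 is bonded to the methylene carbon C4, which carries the formal negative charge. The alkyne has a triple bond C1-C9 and a methyl group on C9. In both members two bonds form, C2-C1 and C4-C9, and no bond breaks as drawn. C1-C9 is drawn as a double bond in the product, and C2 and N8 are also joined there by a double bond. The changed group stands directly on C1, an atom that receives one of the new bonds. In the methoxymethyl group a methylene carbon links C1 to the oxygen, which carries a methyl group; in the ethyl group a methylene carbon links C1 to a methyl group. Each product is a five-membered ring of four carbons and one nitrogen, with two double bonds; it carries methyl groups on two ring carbons and the changed group on a third, and the fourth ring carbon is a methylene.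

For either member a barrier is the height above the separated molecules; all barriers here are electronic energies from one level, B3LYP-D3(BJ)/def2-SVP; which barrier is the lower is said only for gaps over 1.0 kcal/mol; both media use one set of geometries, optimised in the gas phase. In the gas phase the barrier is 4.5 kcal/mol for the methoxymethyl member and 8.9 kcal/mol for the ethyl member, a gap of 4.4 kcal/mol with the methoxymethyl member as the lower. The methoxymethyl member comes to a barrier of 7.5 kcal/mol in a conductor-like polarizable continuum model of acetonitrile, the ethyl member to one of 10.7 kcal/mol, a gap of 3.2 kcal/mol with the methoxymethyl member as the lower. From the gas phase to the conductor-like model of acetonitrile the methoxymethyl member's barrier moves by +3.0 kcal/mol and the ethyl member's by +1.8 kcal/mol; the ethyl member's barrier less the methoxymethyl member's makes a gap of +4.4 kcal/mol before the change and of +3.2 kcal/mol after, a move of 1.2 kcal/mol. Taking the counted pairs of the class together, 242 pairs of 245 reactions, a gap moves by 0.4 kcal/mol in the median where a barrier moves by 1.8 kcal/mol (sizes alone), and by 0.8 kcal/mol or less in eight pairs of ten; of the 167 pairs with a called gap in the gas phase the order is the same in the conductor-like model of acetonitrile for 154, the other way round for none and too close to call for 13; the class's count takes in this pair too. When a further pair of the class is taken up, take the gap in the gas phase as the estimate of the gap in the conductor-like model of acetonitrile, usually to within 0.8 kcal/mol; the barriers themselves move at least twice as far: 1.8 kcal/mol in the median against 0.4 kcal/mol; how true the continuum model is lies outside these numbers. Here the gap moves by 1.2 kcal/mol, which is beyond the allowance of 0.8 kcal/mol; the order of the two holds, with the methoxymethyl member the lower in the gas phase as in the conductor-like model of acetonitrile.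

How often such an estimate holds was counted on some computed cases of the class; for further cases it may hold less often.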